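Which bonds have to be made and broken between the labelled atoms? You read them off the reaction itself: `CN[N:6]=[CH2:5].C[N:3](C)[CH3:1]>>CN[N:6]([CH2:5][N:3](C)C)[CH3:1]`. What changes in this step is this: two carbon-nitrogen bonds form, a carbon-nitrogen bond breaks and a carbon-nitrogen double bond becomes a single bond; the class of this step holds steps that start from two molecules, taken from a public data set and computed anew, that share one pattern of such changes with it. Membership goes by the changing bonds and by which of them share an atom, not by what else the molecules bear; the largest member has 10 non-hydrogen atoms.

What do you have in hand? One molecule is the hydrazone `[CH2:5]=[N:6]NC`. Its C5 is a methylene end with two hydrogens, double-bonded to N6, and N6 carries a further nitrogen, which bears one hydrogen and one methyl group. N6 itself has no hydrogen. The other molecule is trimethylamine, `C[N:3](C)[CH3:1]`: look at N3 and you find three methyl groups on it and no hydrogen, and C1 is the carbon of one of those methyl groups.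

What becomes of that methyl group? C1-N3 breaks and C1-N6 forms. And what becomes of the methylene end? N3-C5 forms, and C5-N6 drops to a single bond. At the saddle point the reacting atoms C1, N3, C5 and N6 form a ring of four atoms.

What is new in the product `CN[N:6]([CH3:1])[CH2:5][N:3](C)C`? N6 now bears the methyl group of C1 and a single bond to C5, and C5 is a methylene joining N6 to N3, which keeps two methyl groups.

B3LYP-D3(BJ)/def2-SVP, gas phase, for energies, geometries and harmonic frequencies alike; in this class two molecules meet at the saddle point, and both barriers count from the separated molecules. No vibration is ever at rest; what all of them keep at absolute zero is the zero-point energy, and its change enters the barrier. +0.2 kcal/mol: that is the correction of this step, whose barrier is 71.2 kcal/mol in electronic energy and 71.4 kcal/mol with zero-point energy. 102 steps of the class are counted: their median correction is +1.2 kcal/mol, and four of five run from +0.1 kcal/mol to +1.9 kcal/mol; this step's correction lies inside that range. Adding 1.2 kcal/mol to the electronic barrier of each of these steps gave the one with zero-point energy to within 1.1 kcal/mol in at least four cases in five: the margin to keep. This step's own sum, 72.4 kcal/mol, misses the computed 71.4 kcal/mol by 1.0 kcal/mol: inside the margin.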